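The dimethylcarbamoyl member: `CN(C)C(=O)[C@H:6]1[CH2:1][C:8](=O)[O:5]1>>CN(C)C(=O)[CH:6]=[CH2:1].O=[C:8]=[O:5]`. The 4-bromophenyl member: `O=[C:8]1[CH2:1][C@H:6](c2ccc(Br)cc2)[O:5]1>>O=[C:8]=[O:5].Brc1ccc([CH:6]=[CH2:1])cc1`.

The two reactions shown share their class: either one, taken from left to right as drawn, is a loss of carbon dioxide from a beta-lactone ([2+2] cycloreversion to an alkene).

Same in both members: the left-hand side is one molecule built on a four-membered ring, with C6, C1, C8 and O5 in that order round the ring and a bond from O5 back to C6. C1 is the ring's methylene, C8 is a carbonyl carbon with its oxygen outside the ring, and C6 holds one hydrogen plus the group that varies. Same again on the right-hand side: two molecules, carbon dioxide, which holds C8 and O5, and an alkene, which holds C1 and C6. Bond changes, told once for both: C1-C8 breaks and C6-O5 breaks, so the ring is gone. C1-C6 rises to a double bond, and O5-C8 rises to a double bond. The one change between members is the group on C6. On both sides of each reaction it sits directly on C6, an atom whose bonds change. In the dimethylcarbamoyl member its carbonyl carbon is the atom bonded to C6, with the nitrogen and its two methyl groups further off. In the 4-bromophenyl member a benzene ring carbon is bonded to C6, and the bromine stands para to that carbon, further off.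

Two reaction energies within 1.0 kcal/mol of each other are too close to call; otherwise the more negative one is named as the lower; a reaction energy is, for both members, the difference between the separate, relaxed molecules of the two sides, left-hand side subtracted from right-hand side; the four reaction energies are electronic energies, computed for the gas phase; the same structures, those optimised at B3LYP-D3(BJ)/def2-SVP, are used at both levels.

At M06-2X/def2-TZVP the dimethylcarbamoyl member shows a reaction energy of -9.9 kcal/mol, the 4-bromophenyl member one of -11.7 kcal/mol; the 4-bromophenyl member's reaction energy is the lower of the two, by 1.8 kcal/mol.

For the reaction energy at ωB97M-V/def2-TZVP the calculation returns -8.8 kcal/mol for the dimethylcarbamoyl member and -10.0 kcal/mol for the 4-bromophenyl member; the difference comes to 1.2 kcal/mol, and the lower value belongs to the 4-bromophenyl member.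

The difference, the 4-bromophenyl member's reaction energy less the dimethylcarbamoyl member's, is itself a reaction energy: that of a formal exchange, the 4-bromophenyl member's reaction run forwards and the dimethylcarbamoyl member's run backwards.

Putting ωB97M-V/def2-TZVP in place of M06-2X/def2-TZVP shifts the dimethylcarbamoyl member's reaction energy by +1.1 kcal/mol and the 4-bromophenyl member's by +1.7 kcal/mol; the difference reads -1.8 kcal/mol at M06-2X/def2-TZVP and -1.2 kcal/mol at ωB97M-V/def2-TZVP and so changes by 0.6 kcal/mol.

In this class, where 196 pairs of 106 reactions are counted, by size, reaction energies shift by 1.7 kcal/mol in the median and differences change by 0.3 kcal/mol; eight in ten differences change by no more than 0.5 kcal/mol; for the 140 pairs that can be ranked at M06-2X/def2-TZVP, the ranking at ωB97M-V/def2-TZVP is the same in 137, reversed in none and too close to call in 3; that count includes this pair.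

For a pair of the class that was not counted, take the difference at ωB97M-V/def2-TZVP to be its value at M06-2X/def2-TZVP: within 0.5 kcal/mol of that value eight times out of ten; the lower member stays the lower in 137 of 140 pairs that can be ranked; one reaction energy alone shifts by 1.7 kcal/mol in the median, at least double the 0.3 kcal/mol of a difference; whether either level is right in itself, these counts do not say.

This pair's own difference changes by 0.6 kcal/mol between the two settings, outside the rule's 0.5 kcal/mol; the 4-bromophenyl member stays the lower member, at M06-2X/def2-TZVP and at ωB97M-V/def2-TZVP.

How often such an estimate holds was counted on some computed cases of the class; for further cases it may hold less often.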